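`COc1cccc[n:3]1.C[C@:6]1(C(F)(F)F)[O:4][O:9]1`

What does the drawing itself show? N3 sits in a pyridine ring, and the ring carbon next to it bears a methoxy group. The other reactant is a three-membered ring of one carbon and two oxygens. Its carbon, C6, bears a methyl group and a trifluoromethyl group, and O4 and O9 are both bonded to C6 and to each other. The step as drawn is `COc1cccc[n:3]1.C[C@:6]1(C(F)(F)F)[O:4][O:9]1>>COc1cccc[n+:3]1[O-:4].C[C:6](C(F)(F)F)=[O:9]`. The step drawn here, read from left to right, is an oxidation of a pyridine at nitrogen to its N-oxide by a dioxirane. Reading the two sides, N3-O4 forms, O4-O9 and O4-C6 break, and O9-C6 rises to a double bond.

The forecaster reasoned that the lone pair on N3 would attack O4, with O4-O9 as the leaving bond. The trifluoromethyl group on C6 should make O4 more electrophilic. The methoxy group next to N3 should leave the nitrogen a moderate nucleophile. The forecaster judged the barrier by weighing these two effects. The forecaster expected O4-C6 to stay largely intact at the transition state, so O4-O9 should change earlier than O4-C6. The forecaster reasoned that a strongly exothermic step would put the transition state on the reactant side. It argued that the displacement at oxygen would still need peroxide stretching, and it concluded that the transition state would be central. The path was expected to run in two stages: N3-O4 would form as O4-O9 broke, and then O4-C6 would let go.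

All of that has to face the calculation. Here the level is B3LYP-D3(BJ)/def2-SVP in the gas phase, energies are told in electronic energy and a barrier is measured from the complex of the two partners, save where something else is named. The bond orders are of Wiberg's kind, in the IAO basis.

Where does the transition state lie? 38% of the stretch of the path in which the bonds change lies before the transition state. The blind forecast that the transition state would be central does not hold: at the transition state the three forming and breaking bonds stand, on average, at 36% of their change in bond order; under 40% counts as early and over 60% as late, so it is early; the per cent of the stretch measures something else, the place on the way.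

How high is that saddle point? The calculation gives a 22.4 kcal/mol barrier above the complex of the two partners, in electronic energy at ωB97M-V/def2-TZVP//B3LYP-D3(BJ)/def2-SVP in the gas phase. The path's own profile holds a 12.0 kcal/mol barrier above the complex of the two partners, in electronic energy at B3LYP-D3(BJ)/def2-SVP in the gas phase. The blind forecast of 11.0 kcal/mol for the barrier in electronic energy above the complex of the two partners at B3LYP-D3(BJ)/def2-SVP in the gas phase proved 1.0 kcal/mol too low, which counts as a hit.

Do O4-O9 and O4-C6 move as one, or does one trail the other? The blind forecast that O4-O9 would change before O4-C6 along the path holds: along the path O4-C6 lags behind O4-O9. O4-O9 reaches half of its change at 35% of the stretch of the path in which the bonds change, and O4-C6 reaches half of its change at 61% of that stretch.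

And does the path fall into stages? The blind forecast that the path would run in two stages does not hold: the path runs in one stage.

Which neighbours still hold O4 further along? The point at 50% of the stretch of the path in which the bonds change has an electronic energy at B3LYP-D3(BJ)/def2-SVP in the gas phase of 8.9 kcal/mol above the complex of the two partners, with 1.64 Å for N3-O4 (bond order 0.73), 2.06 Å for O4-O9 (0.27), 1.56 Å for O4-C6 (0.66).

Does O4 keep any real hold on O9 or C6 at the last point worth checking? The point at 96% of that stretch has an energy of -22.8 kcal/mol, with 1.29 Å for N3-O4 (bond order 1.17), 2.55 Å for O4-O9 (0.06), 2.15 Å for O4-C6 (0.13). The point at 96% of that stretch is not the path's end: its energy stands 6.7 kcal/mol above the minimum at the product end of the path. The step comes to a -29.5 kcal/mol reaction energy between the minima at the two ends of the path, in electronic energy at B3LYP-D3(BJ)/def2-SVP in the gas phase.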